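Two bonds have to be made in `CO[C:2]([CH:8]=[CH2:4])=[CH2:5].O=C[C:1]#[C:3]c1ccccc1>>CO[C:2]1=[CH:8][CH2:4][C:3](c2ccccc2)=[C:1](C=O)[CH2:5]1`: C4-C3 and C5-C1. Around them the drawing changes as well. C2-C5 and C4-C8 each drop to a single bond, and C8-C2 rises to a double bond. C3-C1, drawn triple in the alkyne partner, is drawn double in the product. C2 bears the methoxy group, C1 the aldehyde group and C3 the phenyl ring, and the product carries a six-membered ring.

The step drawn here, read from left to right, is a Diels-Alder reaction with an alkyne as the dienophile. Turning an acyl group about its bond to the alkyne carbon can give more than one saddle point, and only one of them is given here, so its barrier is not shown to be the lowest; a check of eight reactions of amide, aldehyde, trifluoromethyl ketone and diester alkynes (b3lyp-d3bj with def2-svp, up to five starts each) found two to four, the two lowest about the same in height on six, close on two.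

What has to be known before anyone quotes a barrier for this saddle point? In which kind of energy is it counted, and from which starting point? Does each choice move the number, and how far?

A number needs a convention, and this one comes at the outset: unless something else is named, barriers are counted from the separated molecules and given in electronic energy, in the gas phase, at ωB97M-V/def2-TZVP//B3LYP-D3(BJ)/def2-SVP. On that footing the calculation gives a barrier that comes to 22.1 kcal/mol above the separated molecules, in electronic energy at ωB97M-V/def2-TZVP//B3LYP-D3(BJ)/def2-SVP in the gas phase.

That figure describes a motionless molecule. What does vibration at the zero point do to it? With that term included, the step has a barrier that comes to 22.9 kcal/mol above the separated molecules, in electronic energy with zero-point energy at ωB97M-V/def2-TZVP//B3LYP-D3(BJ)/def2-SVP in the gas phase. Enthalpy is the next kind to place, and here the step shows a barrier that comes to 22.5 kcal/mol above the separated molecules, in enthalpy at ωB97M-V/def2-TZVP//B3LYP-D3(BJ)/def2-SVP in the gas phase.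

The free energy of activation is the free-energy difference between the saddle point and its starting point, the quantity that transition-state theory links to the rate constant. How high is it here? The harmonic treatment brings a barrier that comes to 35.5 kcal/mol above the separated molecules, in free energy (harmonic, 1 atm) at ωB97M-V/def2-TZVP//B3LYP-D3(BJ)/def2-SVP in the gas phase. Does the handling of the low modes count for anything? Treated after Grimme, they give a barrier that comes to 36.7 kcal/mol above the separated molecules, in free energy (low modes after Grimme, 1 atm) at ωB97M-V/def2-TZVP//B3LYP-D3(BJ)/def2-SVP in the gas phase. And the standard state? The harmonic treatment at the other standard state yields a barrier that comes to 33.6 kcal/mol above the separated molecules, in free energy (harmonic, 1 M) at ωB97M-V/def2-TZVP//B3LYP-D3(BJ)/def2-SVP in the gas phase. The low-mode treatment at that same standard state yields a barrier that comes to 34.8 kcal/mol above the separated molecules, in free energy (low modes after Grimme, 1 M) at ωB97M-V/def2-TZVP//B3LYP-D3(BJ)/def2-SVP in the gas phase.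

One choice remains open: the zero. Up to here the count began at the separated molecules. The two partners also form a complex, and that minimum at the reactant end of the path is a starting point of its own. Taken from there, the electronic energy gives a barrier that comes to 26.3 kcal/mol above the complex of the two partners, in electronic energy at ωB97M-V/def2-TZVP//B3LYP-D3(BJ)/def2-SVP in the gas phase. On the same zero, the free energy with Grimme's low modes gives a barrier that comes to 27.7 kcal/mol above the complex of the two partners, in free energy (low modes after Grimme, 1 atm) at ωB97M-V/def2-TZVP//B3LYP-D3(BJ)/def2-SVP in the gas phase, and the harmonic free energy gives a barrier that comes to 28.4 kcal/mol above the complex of the two partners, in free energy (harmonic, 1 atm) at ωB97M-V/def2-TZVP//B3LYP-D3(BJ)/def2-SVP in the gas phase.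

How far apart do the two zeros lie at the level of the geometries? There, counted from the complex of the two partners the barrier in electronic energy at B3LYP-D3(BJ)/def2-SVP in the gas phase is 7.3 kcal/mol higher than counted from the separated molecules. One caution: in a basis of this size each partner borrows the other's basis functions once the two are close, which lowers the complex and the transition state by a few kcal/mol against the separated molecules (basis-set superposition).

Where does the step lead? The geometry level has a reaction energy of -55.4 kcal/mol between the minima at the two ends of the path, in electronic energy at B3LYP-D3(BJ)/def2-SVP in the gas phase. The step has a reaction energy of -57.8 kcal/mol between the minima at the two ends of the path, in electronic energy at ωB97M-V/def2-TZVP//B3LYP-D3(BJ)/def2-SVP in the gas phase.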